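How high is the barrier for this step? We turn to the drawing: `[Pd+:3](<-[OH:6][B-:5](O)(O)[c:1]1cccs1)(<-[P:4](C)(C)c1ccccc1)[c:2]1ccc([C@H](NC(=O)c2cc3ccncc3cc2)C2CCNCC2)cc1C#N>>[Pd:3]([c:2]1ccc([C@H](NC(=O)c2ccc3c(ccnc3)c2)C2CCNCC2)cc1C#N)(<-[OH:6][B:5](O)O)([c:1]1cccs1)<-[P:4](C)(c1ccccc1)C`. As drawn, the step is a transmetalation from a bound boronate. We read palladium Pd3 with a positive charge, holding C2 of an aryl ring, P4 and O6. The aryl ring carries a nitrile on the carbon beside C2, and across the ring from C2 sits a carbon bearing an amide nitrogen and a piperidine ring. P4 belongs to dimethylphenylphosphine. Boron B5 carries a negative charge and holds O6, further hydroxyl groups and C1 of a thiophene ring. C1 leaves B5 for Pd3. C1 already touches Pd3 at the start, though the drawing shows no bond between the two. OrbMol v2 (a neural network potential) gave both energies and geometries.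

The forecaster, with only the drawing in hand, saw a cationic square planar palladium with an open site opposite the phosphine, and an electron-rich borate tied to the metal through O6. That tether held C1 near Pd3, and the forecaster reasoned that most of the organisational cost was already paid at the start. The thienyl ring looked electron-rich and its carbon-boron bond polarised toward carbon, which suited it for migrating to an electrophilic metal. The forecaster pictured the ring tilting its pi face toward Pd3 while the bond to boron stretched and boron began to flatten, with O6 bound throughout and the nitrile-bearing aryl group, the amide and the piperidine left as spectators. An already activated borate argued for a low barrier and a saddle point fairly early to middling, with the forming bond already near bonding length and the breaking bond stretched only modestly. The collapse of charge separation in the gas phase, giving a neutral diorganopalladium complex with weakly held boric acid on O6, argued for a strongly downhill step, limited somewhat by the strong thienyl donor opposite the phosphine and the weak oxygen donor.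

Counting starts at the starting minimum, with gas-phase electronic energy, if nothing else is said. We find a barrier of 6.7 kcal/mol in electronic energy. One initial conformer underlies the barrier. The forecast of 8.0 kcal/mol for the barrier in electronic energy turned out 1.3 kcal/mol too high. Beside that figure we write a barrier of 6.9 kcal/mol in free energy at 298 K, low modes after Grimme, and we also read a barrier of 15.7 kcal/mol in electronic energy for the way back. The potential was trained to match ωB97M-V in def2-TZVPD. Now we take the atoms in turn, starting with the carbon on the move. At the saddle point Pd3-C1 measures 2.15 Å; it is 2.37 Å before the step and 2.05 Å after the step. The guess of 2.20 Å for the forming bond at the saddle point was 0.05 Å too long. Boron comes next. C1-B5 is 1.67 Å before the step and 2.01 Å at the saddle point. The forecast of 1.85 Å for the breaking bond at the saddle point was 0.16 Å too short. Before the step the sum of the three oxygen-boron-oxygen angles at B5 is 330°, at the transition state 344°, after the step 360°. Then we look around the metal. Before the step the angle C2-Pd3-C1 is 103°, at the transition state 91°, after the step 87°. At the saddle point C1 stands opposite P4, and O6 opposite C2. Pd3-O6 runs from 2.10 Å before the step to 2.14 Å in the transition state. Before the step Pd3-P4 is 2.24 Å, at the transition state 2.28 Å, after the step 2.33 Å. Pd3-C2 is 1.98 Å before the step, 1.98 Å in the transition structure and 1.97 Å after the step. Last we set the end against the start. The second minimum sits 9.0 kcal/mol below the first in electronic energy. In free energy at 298 K, the end minus the start is -8.8 kcal/mol. For the end minus the start in electronic energy the guess was -20.0 kcal/mol, 11.0 kcal/mol too low. No further arrangement of the groups round palladium was computed.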